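`C/[C:9](O)=[N:3]/C[CH2:1][NH:2]O`

The bonds that have to be made are N2-C9 and C1-N3, and the bond that has to be broken is C1-N2, in the reaction `C/[C:9](O)=[N:3]/C[CH2:1][NH:2]O>>C[C:9](O)([N:3]1C[CH2:1]1)[NH:2]O`. Two carbon-nitrogen bonds form, a carbon-nitrogen bond breaks and a carbon-nitrogen double bond becomes a single bond: this pattern the step shares with the other members of its class, steps that start from one molecule, all from a public data set, all recomputed at one level. In the steps of one class the same bonds change and the same ones share an atom; the members have at most 10 non-hydrogen atoms.

The reactant is a single open chain. C9 bears a methyl group and a hydroxyl group and is doubly bonded to N3. N3 carries an unlabelled methylene group, which is joined to the methylene carbon C1, and C1 is bonded to N2, which bears one hydrogen and a hydroxyl group. At the saddle point the reacting atoms C1, N2, C9 and N3 form a ring of four atoms. The product holds a three-membered ring, closed by the new C1-N3 bond and made of N3, C1 and the unlabelled methylene carbon. C9-N3 drops to a single bond, and C9 now bears the methyl group, the hydroxyl group, N3 and N2. N3 now bears C9 and the two ring carbons and no hydrogen; C1 bears N3 in place of N2; N2, with its hydrogen and hydroxyl group, bears C9 in place of C1.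

One level throughout, B3LYP-D3(BJ)/def2-SVP, gas phase, geometries and harmonic frequencies included; in this class one molecule passes through the saddle point; each barrier is taken from the minimum at the reactant end of the path. A barrier with zero-point energy is the electronic barrier plus the change in the energy that vibrations retain at absolute zero. With zero-point energy the barrier of this step reads 70.4 kcal/mol, in electronic energy 72.7 kcal/mol: they differ by the correction, -2.3 kcal/mol. Four in five of 97 counted steps of the class show a correction from -3.4 kcal/mol to -1.0 kcal/mol, median -1.9 kcal/mol; this step's correction lies inside that range. With only the electronic barrier of a further step in hand: take off 1.9 kcal/mol, keep 1.5 kcal/mol as margin; at least four of five counted steps lay inside. On this step the rule predicts 70.8 kcal/mol, the calculation finds 70.4 kcal/mol, 0.4 kcal/mol away, inside the margin.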